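Which two new carbon-carbon bonds does `C#[N+][CH2-]` make with `COCC1=CCCC1`, and what separates the two possible pairs at their transition states?

The starting structures are the same on both paths, and the difference lies in the pairing of their atoms. The three-atom molecule, `[CH:7]#[N+:4][CH2-:6]`, has two carbon ends joined through N4. C7 carries one hydrogen and is triply bound to N4, and C6 is the methylene end. In the drawing, N4 bears the formal positive charge and C6 the formal negative charge. The ring alkene, `COC[C:2]1=[CH:8]CCC1`, is a cyclopentene whose double bond joins C2 and C8. C2 bears the methoxymethyl group and C8 bears one hydrogen. The two alkene carbons are therefore different, so the two ends of the three-atom molecule can meet them in two ways.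

On path 1, drawn as `[CH:7]#[N+:4][CH2-:6].COC[C:2]1=[CH:8]CCC1>>COC[C@:2]12CCC[C@H:8]1[CH2:6][N:4]=[CH:7]2`, C7-C2 forms and C6-C8 forms. On path 2, drawn as `[CH:7]#[N+:4][CH2-:6].COC[C:2]1=[CH:8]CCC1>>COC[C@@:2]12CCC[C@@H:8]1[CH:7]=[N:4][CH2:6]2`, C7-C8 forms and C6-C2 forms. On either path two bonds form, and the ring double bond C2-C8 drops to a single bond. Path 1 ends in `COC[C@@:2]12[CH:7]=[N:4][CH2:6][C@@H:8]1CCC2`, where C7, the carbon of the carbon-nitrogen double bond, is attached to C2. Path 2 ends in `COC[C@@:2]12CCC[C@@H:8]1[CH:7]=[N:4][CH2:6]2`, where C7 is attached to C8 and the methylene carbon C6 is attached to C2. Both products hold two fused five-membered rings, and one of these rings contains a nitrogen atom.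

The open questions can now be put in turn. How long are the new bonds at each transition state? How high is each barrier? Does anything in the transition states set the two pairings apart?

Take the geometry of the saddle points. For the pairing of C7 with C2, the optimised structure has lengths of 2.43 Å for C7-C2 and 2.45 Å for C6-C8 at the transition state of path 1. For the opposite pairing, the calculation finds lengths of 2.41 Å for C7-C8 and 2.48 Å for C6-C2 at the transition state of path 2.

Now for the energies, where unless something else is named, an energy here is an electronic energy at ωB97M-V/def2-TZVP on geometries from B3LYP-D3(BJ)/def2-SVP in the gas phase and a barrier is counted from the separated molecules. How high is each barrier? The barrier in electronic energy above the separated molecules at ωB97M-V/def2-TZVP//B3LYP-D3(BJ)/def2-SVP in the gas phase on path 2, 8.5 kcal/mol, and that on path 1, 8.3 kcal/mol, are about the same. Set side by side, the barrier in electronic energy above the separated molecules at ωB97M-V/def2-TZVP//B3LYP-D3(BJ)/def2-SVP in the gas phase of path 1 and that of path 2 lie 0.2 kcal/mol apart, which counts as about the same. As for the verdict, path 1 and path 2 lie too close to name a winner.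

What then separates the two transition states? Begin with the two new bonds within each pair, and compare their lengths. C7-C2 at the transition state of path 1, 2.43 Å, and C6-C8, 2.45 Å, are about the same. On the other path, C7-C8 at the transition state of path 2, 2.41 Å, is shorter than C6-C2, 2.48 Å.

Has one new bond of a pair come further than its partner bond? Progress is counted here through bond orders, and the bond orders are of Wiberg's kind, in the IAO basis, at B3LYP-D3(BJ)/def2-SVP. As for the pair on path 1, C6-C8 and C7-C2 are about equally far along at the transition state of path 1. Turning to the pair on path 2, at the transition state of path 2, C7-C8 and C6-C2 are about equally far along.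

Where do the saddle points lie between the starting structures and the products? The transition state is early in both paths. And how do the two paths compare in their overall progress and balance? The two paths are about the same in the mean share of their change in bond order that the two forming bonds have made and the synchronicity, all at the transition state. The difference that remains is the pairing drawn at the start: path 1 joins C7 to the carbon with the methoxymethyl group, and path 2 joins C6 to it.

At the other end of each path lie the two products, and the reaction energy in electronic energy between the separate, relaxed molecules of the two sides at ωB97M-V/def2-TZVP//B3LYP-D3(BJ)/def2-SVP in the gas phase on path 2, -78.0 kcal/mol, and that on path 1, -77.2 kcal/mol, are about the same. The barriers can also be read on the geometry's own level: the barrier in electronic energy above the separated molecules at B3LYP-D3(BJ)/def2-SVP in the gas phase on path 2, 5.4 kcal/mol, and that on path 1, 5.2 kcal/mol, are about the same.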